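`N#CC[N:6]=[N+:4]=[N-:9].CC(=O)[C:8](C)=[CH2:7]`

The ring in which the bonds change has five atoms, N6, N4, N9, C8 and C7: three nitrogens from one molecule and two carbons from the other. The nitrogens come from the azide `N#CC[N:6]=[N+:4]=[N-:9]`, a chain in which the central N4 carries a formal positive charge and the terminal N9 a formal negative charge. N6, at the other end of the chain, bears the only substituent, a cyanomethyl group: a methylene carbon joins N6 to the cyano group. The carbons come from the alkene `CC(=O)[C:8](C)=[CH2:7]`, which is also a ketone. Its double bond joins C7, a terminal methylene carbon with two hydrogens, to C8, which carries a methyl group and an acetyl group. The carbonyl carbon of the acetyl group is bonded directly to C8. Two bonds form in the reaction: N6 bonds to C7, and N9 bonds to C8. In the same step, N6-N4 drops to a single bond and C7-C8 drops to a single bond. As drawn, N4 and N9 are joined by a double bond on each side of the arrow.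

The product `CC(=O)[C@:8]1(C)[N:9]=[N:4][N:6](CC#N)[CH2:7]1` is a neutral five-membered ring with three adjacent nitrogens and two adjacent carbons. The cyanomethyl group stays on N6, which is now a ring nitrogen bonded to N4, to C7 and to the methylene carbon of that group. C7 is a ring methylene carbon between N6 and C8. C8 is now bonded to N9, C7, the methyl group and the acetyl group, and it carries no hydrogen. The cyano group and the ketone carbonyl group appear unchanged in the product.

For this reaction's class there is a card, counted over 46 reactions that we computed ourselves; as drawn, each is a 1,3-dipolar cycloaddition of an azide to an alkene, and each has a path that joins its two ends; all of them are computed here along the path that bonds the substituted carbon of the alkene to the terminal nitrogen of the azide, and pair an azide with a 1,1-disubstituted alkene. A barrier counts from the separated molecules; all energies are electronic, at ωB97M-V/def2-TZVP//B3LYP-D3(BJ)/def2-SVP in the gas phase. The card's median barrier is 19.2 kcal/mol, and eight of ten of its barriers lie between 15.7 kcal/mol and 22.0 kcal/mol. Tried on its own members, each left out in turn, the median of the others misses the calculated barrier by 2.5 kcal/mol on the mean; 33% of these estimates lie within two kcal/mol. Made without this reaction, the estimate is 19.2 kcal/mol. Calculated, the barrier is 16.8 kcal/mol. This barrier lies inside the span in which eight of ten of the card's barriers lie. The estimate came out 2.4 kcal/mol too high, a miss about as large as the card's mean error of 2.5 kcal/mol. At the saddle point, N6-C7 measures 2.02 Å to 2.18 Å in eight of ten of the card's reactions, 2.14 Å by the card's estimate and 2.04 Å in the calculation; N9-C8 measures 2.14 Å to 2.28 Å in eight of ten of the card's reactions, 2.18 Å by the card's estimate and 2.28 Å in the calculation. As judged by how far its bonds have changed, the saddle point is early.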